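In the reactant `C/[CH:1]=[CH:6]/[CH2:8][CH2:3]/[CH:7]=[CH:9]/OC(F)(F)F` two carbon-carbon double bonds are joined by a chain of two methylene groups, C8 and C3. One alkene, C1-C6, carries a methyl group on C1. The other alkene, C7-C9, carries a trifluoromethoxy group on C9, so C9 is bonded to oxygen as well as to C7. The two substituted carbons, C1 and C9, are the outer ends of the six-carbon chain that runs C1, C6, C8, C3, C7, C9.

The product `C[C@@H:1]([CH:6]=[CH2:8])[C@H:9](OC(F)(F)F)[CH:7]=[CH2:3]` shows what has to happen. C1-C9 forms, and the two substituted carbons become neighbouring stereocentres. C8-C3 breaks, and the two methylene carbons end as terminal alkene carbons. C6-C8 rises to a double bond and C3-C7 rises to a double bond, while C1-C6 drops to a single bond and C7-C9 drops to a single bond. One bond forms, one breaks, and the number of double bonds is the same on both sides. At the saddle point the reacting atoms form a ring of six atoms, and the optimised structure has the boat shape.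

Two things are open. How high does this saddle point lie above the reactant? And what does the number become when other levels are applied as single points to the structures already found? An energy needs its convention stated: barriers are counted from the reactant at its lowest located minimum; unless something else is named they are given in electronic energy, in the gas phase, at B3LYP-D3(BJ)/def2-SVP.

The optimisation itself leads to a barrier of 40.5 kcal/mol in electronic energy above the reactant at its lowest located minimum at B3LYP-D3(BJ)/def2-SVP in the gas phase. The single points yield a barrier of 45.5 kcal/mol in electronic energy above the reactant at its lowest located minimum at B3LYP/6-31G(d)//B3LYP-D3(BJ)/def2-SVP in the gas phase. Next comes a barrier of 44.3 kcal/mol in electronic energy above the reactant at its lowest located minimum at PBE0-D3(BJ)/def2-SVP//B3LYP-D3(BJ)/def2-SVP in the gas phase. Then comes a barrier of 48.9 kcal/mol in electronic energy above the reactant at its lowest located minimum at ωB97X-D/def2-SVP//B3LYP-D3(BJ)/def2-SVP in the gas phase. The remaining calculation has a barrier of 48.4 kcal/mol in electronic energy above the reactant at its lowest located minimum at ωB97X-D/6-311+G(d,p)//B3LYP-D3(BJ)/def2-SVP in the gas phase.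

How do the two sides of the step compare in energy? Here the calculation finds a 1.0 kcal/mol reaction energy in electronic energy between the separate, relaxed molecules of the two sides at B3LYP-D3(BJ)/def2-SVP in the gas phase. The further values are a 3.2 kcal/mol reaction energy in electronic energy between the separate, relaxed molecules of the two sides at B3LYP/6-31G(d)//B3LYP-D3(BJ)/def2-SVP in the gas phase and a 2.0 kcal/mol reaction energy in electronic energy between the separate, relaxed molecules of the two sides at PBE0-D3(BJ)/def2-SVP//B3LYP-D3(BJ)/def2-SVP in the gas phase. The last pair is a 0.9 kcal/mol reaction energy in electronic energy between the separate, relaxed molecules of the two sides at ωB97X-D/def2-SVP//B3LYP-D3(BJ)/def2-SVP in the gas phase and a -0.3 kcal/mol reaction energy in electronic energy between the separate, relaxed molecules of the two sides at ωB97X-D/6-311+G(d,p)//B3LYP-D3(BJ)/def2-SVP in the gas phase.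

The differences of the barrier come in the same order. Set against B3LYP-D3(BJ)/def2-SVP, B3LYP/6-31G(d)//B3LYP-D3(BJ)/def2-SVP raises the barrier, counted from the reactant at its lowest located minimum, by 5.1 kcal/mol, both in electronic energy in the gas phase. Set against B3LYP-D3(BJ)/def2-SVP, PBE0-D3(BJ)/def2-SVP//B3LYP-D3(BJ)/def2-SVP raises the barrier, counted from the reactant at its lowest located minimum, by 3.9 kcal/mol, both in electronic energy in the gas phase. Set against B3LYP-D3(BJ)/def2-SVP, ωB97X-D/def2-SVP//B3LYP-D3(BJ)/def2-SVP raises the barrier, counted from the reactant at its lowest located minimum, by 8.4 kcal/mol, both in electronic energy in the gas phase. Set against B3LYP-D3(BJ)/def2-SVP, ωB97X-D/6-311+G(d,p)//B3LYP-D3(BJ)/def2-SVP raises the barrier, counted from the reactant at its lowest located minimum, by 7.9 kcal/mol, both in electronic energy in the gas phase.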